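In this ylide and alkyne, which of the new bonds forms first, and where does the transition state lie? Good question, so let us walk through it patiently.

Begin at the reactant end of the path, with the two molecules as drawn: `C/[N+:7]([CH2-:5])=[CH:1]\[C:2](C)=O.C[C:3]#[C:6]c1ccco1>>C[N:7]1[CH2:5][C:3](C)=[C:6](c2ccco2)[C@H:1]1[C:2](C)=O`. As drawn, from left to right, this step is a 1,3-dipolar cycloaddition of an azomethine ylide to an alkyne.

Read the ylide atom by atom. N7 carries a methyl group and a formal positive charge. One neighbour, C5, is a methylene end with a formal negative charge. The other neighbour, C1, is joined to N7 by a double bond and carries an acetyl group through its carbonyl carbon C2. In the alkyne, C3 and C6 are the two carbons of the triple bond: C3 carries a methyl group, and C6 carries a furan ring.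

Now read the right-hand side of the drawing. Two bonds form: C1-C6 and C5-C3. C5 and C1 are the two ends of the ylide, with N7 between them, and C3 and C6 are the two ends of the triple bond, so a ring closes. The ring in the drawn product has five atoms, one of them nitrogen. C3-C6 is a triple bond on the left and a double bond on the right, and C1-N7 goes from a double bond to a single bond. The acetyl group stays on C1, and the furan ring stays on C6.

Several things remain open, and the path can answer them one at a time. We need two conventions for the numbers. Unless something else is named, an energy here is an electronic energy at B3LYP-D3(BJ)/def2-SVP in the gas phase and a barrier is counted from the complex of the two partners. Also, bond orders are Wiberg bond orders in the IAO basis.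

Look at the pairs C1 and C6, and C5 and C3. The point at 2% of the stretch of the path in which the bonds change has an electronic energy at B3LYP-D3(BJ)/def2-SVP in the gas phase of 6.2 kcal/mol above the complex of the two partners, with 2.87 Å for C1-C6 (bond order 0.05), 2.68 Å for C5-C3 (0.07).

How high is the transition state? The calculation gives a barrier of 9.8 kcal/mol in electronic energy above the complex of the two partners at B3LYP-D3(BJ)/def2-SVP in the gas phase. Next to it stands a barrier of 11.4 kcal/mol in electronic energy above the complex of the two partners at ωB97M-V/def2-TZVP//B3LYP-D3(BJ)/def2-SVP in the gas phase.

Where does the transition state lie? 25% of the stretch of the path in which the bonds change lies before the transition state.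

And how far have the bond changes come there? Judged by how far the bond changes have come at the transition state, 22% on average (under 40% early, over 60% late), the transition state is early; the per cent of the stretch says where it lies on the way, which is another measure.

Do the two new bonds change together or one after the other? Along the path C5-C3 changes before C1-C6.

At what place on the stretch is each of them half changed? C5-C3 is half changed at 35% of the stretch of the path in which the bonds change, and C1-C6 is half changed at 60% of that stretch. The path has a single stage.

Now look again at C1-C6 and C5-C3. The point at 98% of the stretch of the path in which the bonds change has an electronic energy at B3LYP-D3(BJ)/def2-SVP in the gas phase of 40.3 kcal/mol below the complex of the two partners, with 1.60 Å for C1-C6 (bond order 0.91), 1.53 Å for C5-C3 (0.98). The path goes on beyond the point at 98% of that stretch: the energy there is still 19.4 kcal/mol above the minimum at the product end of the path. The step has a -59.7 kcal/mol reaction energy in electronic energy between the minima at the two ends of the path at B3LYP-D3(BJ)/def2-SVP in the gas phase.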